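`COC(=O)[N-:2][N+:9](C)=[CH2:5].C=CC[CH:6]=[CH2:3]`

Reading this as I would any scheme at the bench, I start with what sits on the reacting atoms. N2 carries a formal negative charge and a methoxycarbonyl group. Its neighbour N9 carries a formal positive charge and a methyl group, and it is doubly bonded to C5, a methylene end. The other partner has two carbon-carbon double bonds with one methylene group between them. One of these double bonds reacts: C3 is its methylene end, and C6 is the carbon that bears the allyl group. The other double bond stands unchanged in the drawn product, in the allyl group on C6.

Here is the reaction as drawn: `COC(=O)[N-:2][N+:9](C)=[CH2:5].C=CC[CH:6]=[CH2:3]>>C=CC[C@@H:6]1[N:2](C(=O)OC)[N:9](C)[CH2:5][CH2:3]1`.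

As drawn, from left to right, this step is a 1,3-dipolar cycloaddition of an azomethine imine to an alkene.

Two bonds form, C5-C3 and N2-C6. C5-N9 drops to a single bond, and C3-C6 drops to a single bond too. The drawn product holds a five-membered ring with its two nitrogens side by side, so the carbon with the allyl group ends up next to the nitrogen with the methoxycarbonyl group. The transition state on this path is endo, with the allyl group as the reference.

For the numbers from here on, unless something else is named, an energy here is an electronic energy at B3LYP-D3(BJ)/def2-SVP in the gas phase and a barrier is counted from the complex of the two partners. Alongside that, bond orders are Wiberg bond orders in the IAO basis and charges are IAO charges. The pairs to watch are C5 with C3 and N2 with C6. 1% into the stretch of the path in which the bonds change, the electronic energy at B3LYP-D3(BJ)/def2-SVP in the gas phase stands at 2.7 kcal/mol above the complex of the two partners; C5-C3 is 2.87 Å long (bond order 0.05), N2-C6 is 2.71 Å long (0.05).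

Where does the transition state lie? The transition state comes at 44% of the stretch of the path in which the bonds change.

What do C5-C3 and N2-C6 look like at that point? 44% into the stretch of the path in which the bonds change, the electronic energy at B3LYP-D3(BJ)/def2-SVP in the gas phase stands at 7.9 kcal/mol above the complex of the two partners; C5-C3 is 2.25 Å long (bond order 0.34), N2-C6 is 2.32 Å long (0.25).

How high is the climb to it? The calculation gives a 7.9 kcal/mol barrier above the complex of the two partners, in electronic energy at B3LYP-D3(BJ)/def2-SVP in the gas phase. Beside it stands an 11.6 kcal/mol barrier above the complex of the two partners, in electronic energy at ωB97M-V/def2-TZVP//B3LYP-D3(BJ)/def2-SVP in the gas phase.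

How far have the bond changes come at the transition state? Judged by how far the bond changes have come at the transition state, 30% on average (under 40% early, over 60% late), the transition state is early; the per cent of the stretch says where it lies on the way, which is another measure. Along the path the bonds change in one stage.

Then back to C5-C3 and N2-C6, on the other side of the saddle point. 98% into the stretch of the path in which the bonds change, the electronic energy at B3LYP-D3(BJ)/def2-SVP in the gas phase stands at 29.5 kcal/mol below the complex of the two partners; C5-C3 is 1.56 Å long (bond order 0.97), N2-C6 is 1.67 Å long (0.86).

From the point at 98% of that stretch the energy has 14.3 kcal/mol yet to fall to the minimum at the product end of the path. The step comes out with a reaction energy that comes to -43.8 kcal/mol between the minima at the two ends of the path, in electronic energy at B3LYP-D3(BJ)/def2-SVP in the gas phase.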